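Which bonds have to be made and broken in `FC(F)(F)[C:2]([O:8][C@@H:7](C1CC1)[CH:5]=[CH2:9])=[NH:4]>>FC(F)(F)[C:2](=[O:8])[NH:4][CH2:9]/[CH:5]=[CH:7]\C1CC1`? You have to make N4-C9 and break O8-C7. As drawn, from left to right, this step is a [3,3]-sigmatropic rearrangement of an allylic imidate to an amide (the Overman type).

What is the molecule on the left? It is an imidate. C2 carries the trifluoromethyl group, a double bond to N4, and a single bond to O8, and the nitrogen N4 bears one hydrogen. O8 is bonded to C7, a stereocentre with one hydrogen and a cyclopropyl ring on it. C7 also carries C5, which is double-bonded to the methylene end C9.

And on the right? You have an amide. C2-O8 rises to a double bond and N4-C2 drops to a single bond. N4 now bears the methylene carbon C9, C5-C9 drops to a single bond, and C7-C5 rises to a double bond. What becomes of the stereocentre at C7? It is gone: C7 is now an alkene carbon with one hydrogen and the cyclopropyl ring, and the drawing places C9 and that ring cis across C7-C5.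

A reaction energy is the difference between the reactant and the product, each at its lowest located minimum; only the level of the energy changes: the geometries are those of B3LYP-D3(BJ)/def2-SVP; the comparison is of electronic energies in the gas phase. This step's reaction energy reads -18.1 kcal/mol at B3LYP-D3(BJ)/def2-SVP and -15.5 kcal/mol at ωB97M-V/def2-TZVP: the reaction energy shifts by +2.6 kcal/mol. Within the class, over 279 counted steps, the median shift is +2.6 kcal/mol and eight of ten fall between +0.6 kcal/mol and +4.7 kcal/mol; among those counted, this step lies inside that span. For a further step in this class, add 2.6 kcal/mol to its reaction energy at B3LYP-D3(BJ)/def2-SVP to estimate the one at ωB97M-V/def2-TZVP, usually to within 2.1 kcal/mol, that span's farthest reach from its median; such a margin covers the move from one level to the other and says nothing of the error left at the second. On this step -18.1 kcal/mol plus 2.6 kcal/mol gives -15.5 kcal/mol, which is the value computed at ωB97M-V/def2-TZVP to the tenth.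

How often such an estimate holds was counted on some computed cases of the class; for further cases it may hold less often.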